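`COc1cccc([N:8]2[CH2:6][C:2]2(C#N)C#N)c1`

Groups on the reacting atoms, as drawn: C2 carries two cyano groups, and C6 next to it is a plain methylene carbon with two hydrogens and no other substituent. N8 carries an aryl group, a phenyl ring with a methoxy group meta to the nitrogen. These three atoms, N8, C6 and C2, are joined to each other in a three-membered ring, with one nitrogen and two carbons. That puts the aryl group directly on a ring atom and both cyano groups on a single ring carbon, with the methoxy group out on the aryl ring, away from the three-membered ring. C2 has no hydrogen: its four bonds go to N8, C6 and the two cyano carbons. The reactant is drawn with no formal charge on any atom.

The reaction as drawn: `COc1cccc([N:8]2[CH2:6][C:2]2(C#N)C#N)c1>>COc1cccc([N+:8](=[CH2:6])[C-:2](C#N)C#N)c1`.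

Note for later: a single bond breaks. C2-C6, the bond between the dicyano carbon and the methylene carbon, is lost, and the three-membered ring opens there. N8-C6 rises to a double bond. The product is an open chain running from C6 through N8 to C2, with a formal positive charge on N8 and a formal negative charge on C2.

We have computed 49 reactions of this reaction's class ourselves and counted them into a card (a summary in numbers, counted over reactions of one class); as drawn, each of them is a ring opening of an aziridine to an azomethine ylide; these reactions all start from an aziridine-2,2-dicarbonitrile with an aryl or hetaryl group on nitrogen. The level is ωB97M-V/def2-TZVP//B3LYP-D3(BJ)/def2-SVP in the gas phase, the energies are electronic, and a barrier counts from the minimum at the reactant end of the path. The card's barriers: median 32.6 kcal/mol; eight in ten from 32.1 kcal/mol to 33.5 kcal/mol. Tried on its own members, each left out in turn, the median of the others misses the calculated barrier by 0.6 kcal/mol on the mean; 98% of these estimates lie within two kcal/mol. Left out in its turn, this reaction is given 32.6 kcal/mol. This reaction's calculated barrier is 31.9 kcal/mol. Among the card's barriers this one lies under the lower end of the span that holds eight of ten. Estimate and calculation lie 0.7 kcal/mol apart, the estimate too high; on the mean the card errs by 0.6 kcal/mol, so this miss is about as large. At the saddle point, eight of ten of the card's reactions show C2-C6 at 2.00 Å to 2.02 Å; estimate 2.01 Å, calculation 2.00 Å.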